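Notes to self on the proton shift in `[H]/N=C/[C:4](=[N:1]/[N:9]=[N:2]\[H])[OH:8]`, which ends at `[H]/N=C/[C:4](/[N:1]=[N:9]\[NH2:2])=[O:8]`.

Start with what sits where. C4 carries three things: the hydroxyl group (O8 with H8), the imine side chain that takes no part in the bond changes, and the double bond to N1. From N1 the chain runs on to N9 and then to N2, and N2 is a terminal nitrogen that already bears one hydrogen. In the product the hydroxyl hydrogen H8 has moved to N2, which now bears two hydrogens, and O8 is a carbonyl oxygen.

The bookkeeping as drawn: N2-H8 forms and O8-H8 breaks. Along the skeleton, C4-O8 rises to a double bond, C4-N1 drops to a single bond, N1-N9 rises to a double bond, and N9-N2 drops to a single bond. The double bonds of the chain each move over by one position while H8 travels from one end to the other. Counting O8, C4, N1, N9, N2 and H8, the reacting atoms form a ring of six atoms at the transition state.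

Questions to carry along the path. Where on the path does the transition state lie? How do the two bonds to H8 stand relative to each other there? Is there one stage or are there several? How high is the barrier?

Two conventions before any numbers. For the energies: energies are given in electronic energy at B3LYP-D3(BJ)/def2-SVP in the gas phase, unless something else is named, and a barrier is counted from the minimum at the reactant end of the path. For the bonds: by bond order is meant the Wiberg bond order in the IAO basis.

Now the walk from the reactant end. The thing to watch is H8: how long its bond to O8 is, and what distance separates it from N2. Near the start of the stretch, at 8% of the stretch of the path in which the bonds change the electronic energy at B3LYP-D3(BJ)/def2-SVP in the gas phase is 24.2 kcal/mol above the minimum at the reactant end of the path, with N2-H8 at 1.67 Å (bond order 0.10), O8-H8 at 0.98 Å (0.74).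

Next thing to look for is the top of the profile, again with an eye on H8 between its two partners. In the calculation, the transition state comes at 49% of the stretch of the path in which the bonds change. At that place, at 49% of the stretch of the path in which the bonds change the electronic energy at B3LYP-D3(BJ)/def2-SVP in the gas phase is 43.9 kcal/mol above the minimum at the reactant end of the path, with N2-H8 at 1.23 Å (bond order 0.52), O8-H8 at 1.37 Å (0.34). On the two bonds to H8, at the transition state, N2-H8 and O8-H8 are about equally far along. The halfway marks are worth noting beside that: N2-H8 reaches half of its change at 44% of the stretch of the path in which the bonds change, and O8-H8 reaches half of its change at 46% of that stretch. As for the position, judged by how far the bond changes have come, the transition state is central. On the number of stages, the path has a single stage.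

Past the top, look at H8 from the side of N2, and check what is left of its link to O8. Computed for the product side, at 73% of the stretch of the path in which the bonds change the electronic energy at B3LYP-D3(BJ)/def2-SVP in the gas phase is 38.3 kcal/mol above the minimum at the reactant end of the path, with N2-H8 at 1.06 Å (bond order 0.76), O8-H8 at 1.67 Å (0.12).

Last, the height of the barrier itself. The path's own level yields a barrier in electronic energy above the minimum at the reactant end of the path at B3LYP-D3(BJ)/def2-SVP in the gas phase that comes to 43.9 kcal/mol. A single-point energy on the same geometries gives a barrier in electronic energy above the minimum at the reactant end of the path at ωB97M-V/def2-TZVP//B3LYP-D3(BJ)/def2-SVP in the gas phase that comes to 46.9 kcal/mol.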